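Question: for the step `C[C:5](C)=[S+:8][O-:1].c1ccc(C[C:9]#[CH:4])nc1>>C[C:5]1(C)[S:8][O:1][C:9](Cc2ccccn2)=[CH:4]1`, which bonds change, how far has each come at the transition state, and how high is the barrier?

C5 carries two methyl groups and a double bond to S8, and S8 carries O1. S8 bears the formal positive charge and O1 the formal negative one. The alkyne carbon C4 carries a single hydrogen. The alkyne carbon C9 carries a methylene group, which leads to a pyridine ring at the ring carbon next to nitrogen. Partner A is `C[C:5](C)=[S+:8][O-:1]`, which bears O1, C5 and S8, and partner B is `[CH:4]#[C:9]Cc1ccccn1`, which bears C4 and C9. The step drawn here, read from left to right, is a 1,3-dipolar cycloaddition of a sulfine (a thiocarbonyl oxide) to an alkyne.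

Two bonds form: C5-C4 and O1-C9. C5-S8 drops to a single bond, and C4-C9 goes from the triple bond drawn in partner B to the double bond drawn in the product. The drawn product holds a ring of five atoms: C5, S8, O1, C9 and C4.

From the structures one would expect C5 to be the electrophilic end of partner A and the negatively charged O1 to be its nucleophilic end. The forecaster reasoned that C4 would carry the largest frontier-orbital amplitude of the alkyne and that C9 would be its more electrophilic carbon. C4 should then reach toward C5 in the dominant interaction, and that bond should be the shorter and more developed one at the transition state. O1-C9 should close later because O1 would also have to lose its negative charge into the sulfur. The forecaster thought the two methyl groups on C5 would keep the leading bond from getting very short and would push the barrier up. The forecaster judged partner A a weak dipole, and it expected the bending of the linear alkyne to add to the barrier.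

How long are the forming bonds at the saddle point? The reacting atoms form a ring of five atoms in the calculation, with C5-C4 at 2.13 Å and O1-C9 at 2.32 Å at the transition state. For the carbon-carbon contact, the forecast of 2.22 Å for C5-C4 is 0.09 Å longer than the calculated value and counts as a hit. The forecast of 2.40 Å for O1-C9 is 0.08 Å longer than the calculated value and counts as a hit.

How far has each bond come? The charges are IAO charges and the bond orders are of Wiberg's kind, in the IAO basis, at B3LYP-D3(BJ)/def2-SVP. The optimised structure carries a C5-C4 bond order of 0.38 at the transition state and an O1-C9 bond order of 0.24. Within the two partners, the same structure has a C5-S8 bond order of 1.27 and a C4-C9 bond order of 2.47. As for progress, C5-C4 has made 38% of its change in bond order, while O1-C9 has made 22% of its change in bond order. Along the path C5-C4 changes before O1-C9. Turning to the sequence, the blind forecast that C5-C4 would be further along than O1-C9 at the transition state holds: at the transition state, O1-C9 is less advanced than C5-C4. The saddle point is early, and the two forming bonds have made 30% of their change in bond order on average at the transition state. Along the path the bonds change in one stage, with a synchronicity of 0.74 at the transition state.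

Which partner gives electrons? Partner B has given up 0.06 e of charge at the transition state, and partner A has taken up 0.06 e of charge at the transition state.

How high is the barrier? Unless something else is named, an energy here is an electronic energy at ωB97M-V/def2-TZVP on geometries from B3LYP-D3(BJ)/def2-SVP in the gas phase, and a barrier is counted from the complex of the two partners. For this saddle point the calculation gives a barrier in electronic energy above the complex of the two partners at ωB97M-V/def2-TZVP//B3LYP-D3(BJ)/def2-SVP in the gas phase that comes to 28.4 kcal/mol. The blind forecast of 22.0 kcal/mol for the barrier in electronic energy above the complex of the two partners at ωB97M-V/def2-TZVP//B3LYP-D3(BJ)/def2-SVP in the gas phase lies 6.4 kcal/mol under the calculated value.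

What does it cost to bend each partner into shape? The electronic distortion energy of partner B at B3LYP-D3(BJ)/def2-SVP in the gas phase, 11.0 kcal/mol, is smaller than that of partner A, 17.0 kcal/mol. The 17.0 kcal/mol of electronic energy to distort partner A, the 11.0 kcal/mol of electronic energy to distort partner B and the electronic interaction energy of -16.2 kcal/mol between them add up to the barrier of 11.8 kcal/mol in electronic energy above the separated molecules at B3LYP-D3(BJ)/def2-SVP in the gas phase.

Where does the step end? The finished ring has a C5-C4 distance of 1.51 Å at the product end of the path and an O1-C9 distance of 1.37 Å. The ring closure comes out with a -43.6 kcal/mol reaction energy in electronic energy between the minima at the two ends of the path at ωB97M-V/def2-TZVP//B3LYP-D3(BJ)/def2-SVP in the gas phase.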